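The bonds to be made and broken are read from the reaction as drawn, `COC(=O)[C:7]1=[C:5](c2ccccc2Cl)[C@H:2]2O[C@@H:9]1[CH:3]=[CH:1]2>>COC(=O)[c:7]1[c:5](-c2ccccc2Cl)[cH:2]o[cH:9]1.[CH:1]#[CH:3]`: C2-C1 breaks, C9-C3 breaks, and no bond forms between atoms that were apart. The reactant `COC(=O)[C:7]1=[C:5](c2ccccc2Cl)[C@@H:2]2[CH:1]=[CH:3][C@H:9]1O2` is a bicycle with two bridgehead carbons, C2 and C9. Each of them carries one hydrogen, and three bridges join them. The first bridge is the ring oxygen alone. The second is the pair C5 and C7, joined by a double bond. The third is the pair C1 and C3, also joined by a double bond. The products are the furan `COC(=O)c1cocc1-c1ccccc1Cl` and the alkyne `C#C`.

The step drawn here, read from left to right, is a retro-Diels-Alder loss of an alkyne from a 7-oxanorbornadiene to a furan.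

The labels show what each part of the bicycle becomes. The oxygen bridge stays whole: C2 and C9 are bonded to the oxygen on both sides of the arrow. The furan is a five-membered ring, made of that oxygen and four carbons of the reactant. C1 and C3 leave as one unit, bonded to each other, each with its hydrogen. C3-C1 is a double bond in the reactant and a triple bond in the alkyne. In a Kekulé drawing of the furan, C2-C5 rises to a double bond, C7-C9 rises to a double bond, and C5-C7 drops to a single bond.

The substituents all stand on one bridge. C7 bears the methyl ester group, attached through its carbonyl carbon. C5 bears a phenyl ring with a chlorine on the ortho carbon. C1 and C3 carry hydrogen and nothing else, so the departing unit has no substituent. The bridge that keeps the furan's substituents is therefore unsymmetrical. C9, at one end of the breaking pair, is bonded to the ester-bearing C7, and C2, at the other end, is bonded to the aryl-bearing C5. Both groups stay in place through the step and end up on neighbouring carbons of the furan, while C2 and C9 end up as the two hydrogen-bearing carbons flanking the oxygen.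

How far have C2-C1 and C9-C3 come at the saddle point, and where does that place this step within its class?

Counted from the minimum at the reactant end of the path, the energies are electronic, at B3LYP-D3(BJ)/def2-SVP in the gas phase; how far a bond has come is measured by the share made of its change in Wiberg bond order from end to end of the path. 37.0 kcal/mol up to the saddle point, +10.6 kcal/mol from end to end of the path. At the saddle point C2-C1 measures 2.23 Å (bond order 0.35) and C9-C3 measures 2.07 Å (bond order 0.42). 60%: so far, on the mean, the two breaking bonds have come at the saddle point; over 90 steps of the class, computed alike, the median is 60%, and the middle eight tenths run from 59% to 62%: this step lies at that median. Up to a reaction energy of +11.2 kcal/mol, their median, these steps make up the less uphill half, with saddle points at a median of 60%; the other half at 61%: within a point of each other: in this class the two halves do not part; this step is of the less uphill half. Beside two other classes computed alike, from the most downhill on, each with its median reaction energy and the median of how far the bonds have come at its saddle points: 65 steps of the kind a loss of carbon dioxide from a dioxazolone to an isocyanate (the Lossen type): -46.0 kcal/mol, 45%; 54 steps of the kind a ring closure of an alpha-diazoimine to a 1,2,3-triazole: -22.4 kcal/mol, 20%; this step's own class, 90 steps: +11.2 kcal/mol, 60%. Within 2 points of the median of this step's class: there lie eight of ten or more of its steps, and so much a next step of the class has to allow for.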